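`FC(F)(F)[C:8]#[N+:5][S-:2].C[C:6](C)=[N:9]C1CC1`

On C8 of the three-atom unit C8, N5, S2 in `FC(F)(F)[C:8]#[N+:5][S-:2]` sits a trifluoromethyl group, and the imine `C[C:6](C)=[N:9]C1CC1` carries two methyl groups on C6 and a cyclopropyl group on N9. The same imine meets three other partners, which differ in the group on C8 alone: a methyl group in `CC#[N+][S-]`, a cyanomethyl group in `N#CCC#[N+][S-]` and a difluoromethyl group in `FC(F)C#[N+][S-]`. The trifluoromethyl member reacts as `FC(F)(F)[C:8]#[N+:5][S-:2].C[C:6](C)=[N:9]C1CC1>>C[C:6]1(C)[S:2][N:5]=[C:8](C(F)(F)F)[N:9]1C1CC1`, and the other three take the same course. C8-N9 forms, a new bond between the carbon end of the three-atom unit and the imine nitrogen. S2-C6 forms as well, a new bond between sulfur and the imine carbon. No atom leaves either molecule. N9-C6 drops to a single bond, and C8-N5, drawn triple in the reactant, is drawn double in the product. Each product contains a new five-membered ring. In that ring C8 stands between N5 and N9 and keeps its group, while C6 bears S2, N9 and both methyl groups.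

The atom bound to C8 is a carbon in all four members, and the members differ in what that carbon bears. It holds three fluorine atoms in the trifluoromethyl member, two fluorine atoms and a hydrogen in the difluoromethyl member, a cyano group and two hydrogens in the cyanomethyl member, and three hydrogens in the methyl member. Two members thus carry fluorine one atom away from C8, one has a methylene between C8 and a cyano group, and one has neither fluorine nor a cyano group. How high is the barrier in each member, and which other quantity changes along with it?

The level is ωB97M-V/def2-TZVP//B3LYP-D3(BJ)/def2-SVP in the gas phase, the energies are given in electronic energy and a barrier is counted from the separated molecules, unless something else is named. The calculation orders the four, in rising order of the barrier in electronic energy above the separated molecules at ωB97M-V/def2-TZVP//B3LYP-D3(BJ)/def2-SVP in the gas phase: the trifluoromethyl member, -2.4 kcal/mol; the cyanomethyl member, -0.6 kcal/mol, and the difluoromethyl member, -0.5 kcal/mol, about the same; the methyl member, 3.6 kcal/mol. The series spans a range of 6.0 kcal/mol between the lowest and the highest value of the barrier in electronic energy above the separated molecules at ωB97M-V/def2-TZVP//B3LYP-D3(BJ)/def2-SVP in the gas phase in the series. What of the reaction energy? For the overall step the computed sequence is this one, in rising order of the reaction energy in electronic energy between the separate, relaxed molecules of the two sides at ωB97M-V/def2-TZVP//B3LYP-D3(BJ)/def2-SVP in the gas phase: the trifluoromethyl member, -55.7 kcal/mol, and the cyanomethyl member, -55.3 kcal/mol, and the difluoromethyl member, -55.0 kcal/mol, about the same; the methyl member, -45.8 kcal/mol.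

The next questions concern the saddle point itself. The bond orders are of Wiberg's kind, in the IAO basis and the charges are IAO charges, at B3LYP-D3(BJ)/def2-SVP. The transition state is early in all four members. What do the distances between the reacting atoms look like there? The optimised structures have C8-N9 at 2.04 Å at the transition state of the trifluoromethyl member and C8-N9 at 2.02 Å at the transition state of the methyl member. Beside them stand C8-N9 at 2.03 Å at the transition state of the cyanomethyl member and C8-N9 at 2.00 Å at the transition state of the difluoromethyl member. Which of the two new bonds has come further? In the two fluorinated members, C8-N9 is further along than S2-C6 at the transition state of the trifluoromethyl member, and at the transition state of the difluoromethyl member, C8-N9 is further along than S2-C6. Likewise, at the transition state of the cyanomethyl member, S2-C6 is less advanced than C8-N9.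

And the second new bond, between sulfur and the imine carbon? Its distance is spread over the members, in rising order of the length of S2-C6 at the transition state: the methyl member, 2.93 Å; the cyanomethyl member, 3.10 Å; the difluoromethyl member, 3.19 Å; the trifluoromethyl member, 3.41 Å. Does the S2-C6 distance go along with the barrier?

Among the four members, in every pair that differs in both, the lower barrier in electronic energy above the separated molecules at ωB97M-V/def2-TZVP//B3LYP-D3(BJ)/def2-SVP in the gas phase goes with the longer S2-C6 distance at the transition state.

Now the charge on S2. At the saddle point the calculation has, in rising order of the charge on S2 at the transition state: the methyl member, -0.18 e; the cyanomethyl member, -0.15 e, and the difluoromethyl member, -0.14 e, and the trifluoromethyl member, -0.13 e, about the same. The imine atoms carry charges too, and the optimised structures show N9 with a charge of -0.22 e at the transition state of the trifluoromethyl member and N9 with a charge of -0.26 e at the transition state of the methyl member. On the imine carbon stand C6 with a charge of 0.22 e at the transition state of the trifluoromethyl member and C6 with a charge of 0.21 e at the transition state of the methyl member. What remains is the atom that bears the varied group. There the computed values run, in rising order of the charge on C8 at the transition state: the trifluoromethyl member, 0.07 e; the difluoromethyl member, 0.10 e; the cyanomethyl member, 0.15 e; the methyl member, 0.18 e. Does the charge on C8 go along with the barrier?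

Among the four members, in every pair that differs in both, the lower barrier in electronic energy above the separated molecules at ωB97M-V/def2-TZVP//B3LYP-D3(BJ)/def2-SVP in the gas phase goes with the less positive charge on C8 at the transition state.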